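Start with what you can read straight off the drawing: `COC(=O)[c:6]1[n:1][cH:4][cH:8][n:3][n:2]1.C[Se][CH:7]=[CH2:5]>>COC(=O)[C@:6]12[N:1]=[CH:4][C@H:8]([N:3]=[N:2]1)[CH2:5][C@H:7]2[Se]C`. In the six-membered ring, C6 carries the ester group and sits between N1 and N2, while C8 bears only hydrogen and sits between N3 and C4. In the other partner, C7 carries a selenium atom with a methyl group on it, and C5 is the bare methylene end. Which bonds form? C6-C7 and C8-C5. C6 and C8 stand across the ring from each other, so the product is bridged: N1 and C4 make one two-atom bridge, N2 and N3 another, and C5 and C7 the third.

As drawn, from left to right, this step is a Diels-Alder reaction of an azine with an alkene.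

What would you make of that from the structures alone? The forecaster reasoned that the ring nitrogens and the ester group would make the ring poor in electrons. It reasoned that the selenium lone pair would push electron density onto C5. The forecaster expected the filled orbital of the alkene to pair with the empty orbital of the azine. Giving up the ring delocalization should cost something, but that pairing and the polarizing groups on both partners should keep the barrier below that of a plain hydrocarbon cycloaddition. Two new sigma bonds should replace two pi bonds, but the ring delocalization would be gone and the product would carry an azo bridge. The forecaster concluded that the adduct would lie clearly downhill but not strongly so.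

How high is the climb? Barriers are counted from the separated molecules; unless something else is named they are given in electronic energy, in the gas phase, at ωB97M-V/def2-TZVP//B3LYP-D3(BJ)/def2-SVP. On that footing the calculation gives a barrier of 18.4 kcal/mol in electronic energy above the separated molecules at ωB97M-V/def2-TZVP//B3LYP-D3(BJ)/def2-SVP in the gas phase. The blind forecast of 23.0 kcal/mol for the barrier in electronic energy above the separated molecules at ωB97M-V/def2-TZVP//B3LYP-D3(BJ)/def2-SVP in the gas phase lies 4.6 kcal/mol over the calculated value.

Is that the only number you can call the barrier? Zero-point energy is the vibrational energy that a molecule keeps even at absolute zero. With that term included, you get a barrier of 19.7 kcal/mol in electronic energy with zero-point energy above the separated molecules at ωB97M-V/def2-TZVP//B3LYP-D3(BJ)/def2-SVP in the gas phase. Enthalpy gives a barrier of 19.1 kcal/mol in enthalpy above the separated molecules at ωB97M-V/def2-TZVP//B3LYP-D3(BJ)/def2-SVP in the gas phase. Free energy brings a barrier of 33.9 kcal/mol in free energy (harmonic, 1 atm) above the separated molecules at ωB97M-V/def2-TZVP//B3LYP-D3(BJ)/def2-SVP in the gas phase. Handle the low modes differently and you get a barrier of 34.3 kcal/mol in free energy (low modes after Grimme, 1 atm) above the separated molecules at ωB97M-V/def2-TZVP//B3LYP-D3(BJ)/def2-SVP in the gas phase. Change the standard state and you find a barrier of 32.0 kcal/mol in free energy (harmonic, 1 M) above the separated molecules at ωB97M-V/def2-TZVP//B3LYP-D3(BJ)/def2-SVP in the gas phase. With both changes, the figure is a barrier of 32.4 kcal/mol in free energy (low modes after Grimme, 1 M) above the separated molecules at ωB97M-V/def2-TZVP//B3LYP-D3(BJ)/def2-SVP in the gas phase.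

Now keep the geometries and swap the method. With the saddle point and the minima on both sides kept as optimised at B3LYP-D3(BJ)/def2-SVP, the barrier in electronic energy above the separated molecules in the gas phase comes to 12.5 kcal/mol at B3LYP-D3(BJ)/def2-SVP, 9.6 kcal/mol at PBE0-D3(BJ)/def2-SVP, 13.4 kcal/mol at PBE0-D3(BJ)/def2-TZVP, 21.2 kcal/mol at ωB97X-D/def2-TZVP and 18.4 kcal/mol at ωB97M-V/def2-TZVP. How do these stand against the level of the geometries? First, going from B3LYP-D3(BJ)/def2-SVP to PBE0-D3(BJ)/def2-SVP//B3LYP-D3(BJ)/def2-SVP, in electronic energy in the gas phase, lowers the barrier, counted from the separated molecules, by 2.9 kcal/mol. Next, going from B3LYP-D3(BJ)/def2-SVP to PBE0-D3(BJ)/def2-TZVP//B3LYP-D3(BJ)/def2-SVP, in electronic energy in the gas phase, moves the barrier, counted from the separated molecules, by 0.9 kcal/mol, which counts as about the same. Finally, going from B3LYP-D3(BJ)/def2-SVP to ωB97X-D/def2-TZVP//B3LYP-D3(BJ)/def2-SVP, in electronic energy in the gas phase, raises the barrier, counted from the separated molecules, by 8.7 kcal/mol.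

Where does the step lead? It ends with a -14.3 kcal/mol reaction energy in electronic energy between the minima at the two ends of the path at ωB97M-V/def2-TZVP//B3LYP-D3(BJ)/def2-SVP in the gas phase. Beside it stands a -7.9 kcal/mol reaction energy in electronic energy between the minima at the two ends of the path at B3LYP-D3(BJ)/def2-SVP in the gas phase. You also get a -21.0 kcal/mol reaction energy in electronic energy between the separate, relaxed molecules of the two sides at ωB97M-V/def2-TZVP//B3LYP-D3(BJ)/def2-SVP in the gas phase. The blind forecast of -17.0 kcal/mol for the reaction energy in electronic energy between the separate, relaxed molecules of the two sides at ωB97M-V/def2-TZVP//B3LYP-D3(BJ)/def2-SVP in the gas phase lies 4.0 kcal/mol over the calculated value.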